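`[CoH:3]<-1(<-[P:2](C)(c2ccccc2)C)(<-[C-]#[O+])(<-[CH:4](=[CH2:6]1)OC(=O)N1[C@H](C=C)CC(=O)c2c1cccc2C)<-[C-:5]#[O+]`

Next to the metal Co3 sit a hydride, H3, and a vinyl carbamate held side-on through C4 and C6. `[CoH:3]<-1(<-[P:2](C)(c2ccccc2)C)(<-[C-]#[O+])(<-[CH:4](=[CH2:6]1)OC(=O)N1[C@H](C=C)CC(=O)c2c1cccc2C)<-[C-:5]#[O+]>>[Co:3]([CH2:6][CH2:4]OC(=O)N1c2c(C(C[C@H]1C=C)=O)c(C)ccc2)(<-[P:2](c1ccccc1)(C)C)(<-[C-:5]#[O+])<-[C-]#[O+]`. In the starting complex Co3 carries dimethylphenylphosphine and two carbon monoxide ligands. The carbamate joins C4 through its oxygen, and its nitrogen belongs to a dihydroquinolinone that carries a vinyl group and, on its benzene ring, a methyl group. At the start the alkene is already lined up with the bond from Co3 to H3. On Co3, P2 starts opposite H3, and at the end it still stands opposite H3. In kind, the step is an insertion of an alkene into a cobalt-hydrogen bond that gives the linear alkyl. C4-H3 forms, and Co3-H3 and Co3-C4 pass into an agostic contact. The drawing leaves it out, but at the end H3 and C4 are still held by Co3, an agostic contact. The origin of both energies and geometries is OrbMol v2 (a neural network potential); OrbMol v2 approximates ωB97M-V/def2-TZVPD, and a small network trained at this level on similar steps corrected both geometries and energies. The complex was treated as a singlet throughout.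

The forecaster had the structures, the type of step, the method and a remark on the start, but no number. The forecaster judged that little reorganisation was needed before H3 moved, which favoured a compact four-centre saddle point and a modest barrier, the usual pattern for late-metal hydride insertions. It reasoned that strong donation from P2 weakened and polarised the metal-hydrogen bond and helped the hydride leave, while the carbonyls drew electron density away and made the metal a good acceptor for the developing alkyl at C6. It also judged the terminal carbon C6 unhindered, which promised easy formation of the new metal-carbon bond. Against this, the forecaster weighed that H3 had to reach the oxygen-bearing C4, a more crowded carbon and, it mistakenly thought, a less natural hydride acceptor, given that the oxygen lone pair donates into the alkene (that donation in fact makes C6 the electron-rich end and leaves C4 the more electrophilic one). It also expected the insertion to leave an unsaturated centre, offset only in part by an agostic contact or by weak help from a carbonyl oxygen. It concluded that these factors lifted the barrier a little above that of a simple terminal alkene, with the remote heterocycle adding little. Finally it expected a somewhat early saddle point, with H3 still firmly on the metal, the bond from Co3 stretched only slightly, and the forming bond from C4 to H3 well short of finished.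

How much energy does the step take? The measure is gas-phase electronic energy, from the starting minimum. The path passes through a saddle point 2.0 kcal/mol above the start. The path was followed from one starting conformer. For the barrier the guess came to 9.0 kcal/mol, 7.0 kcal/mol too high. End minus start comes to -0.6 kcal/mol, and the two count as level. In one direction, forward or back, the barrier is near the error of the method. Zero-point energy is left out of the electronic energies, and a hydrogen moves in this step.

How far has the moving hydrogen travelled along the way? C4-H3 runs from 1.59 Å at the saddle point to 1.23 Å after the step. On C4-H3 at the transition state the forecaster said 1.68 Å, which is 0.09 Å too long. What happens to the bond it leaves? Before the step Co3-H3 is 1.48 Å, at the transition state 1.50 Å, after the step 1.63 Å. On Co3-H3 at the transition state the forecaster gave 1.52 Å, which is 0.02 Å too long. And the carbon that receives it? Co3-C4 moves from 2.15 Å through 2.10 Å in the transition state to 2.12 Å. C4-C6 measures 1.40 Å at the saddle point, against 1.37 Å before the step and 1.46 Å after the step. What about the terminal carbon of the vinyl group? At the transition state Co3-C6 is 2.06 Å, after the step 1.97 Å. What happens at the carbonyl on C5 and at the phosphine? Co3-C5 moves from 1.75 Å before the step to 1.77 Å in the transition state and to 1.82 Å after the step. Co3-P2 measures 2.16 Å in the transition state, against 2.18 Å before the step and 2.13 Å after the step.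

When you plan around this catalyst, keep the next points in view. Forms with the ligands rearranged were not computed. No other reactive group of the molecule was tested. The calculation did not choose which carbon ends on cobalt; the drawing set it.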